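`CC(=O)C[C@:4]1([Cl:3])[N:9]=[N:2]1`

A chlorine atom, Cl3, and a carbon chain sit on C4 of `CC(=O)C[C@:4]1([Cl:3])[N:9]=[N:2]1`, and C4 is the one carbon of the ring. The chain reaches C4 through a methylene group; the neighbouring carbon along the chain is the carbonyl carbon of a ketone, which also bears a methyl group. The other two ring positions are held by N9 and N2, so the ring is three-membered, with one carbon and two nitrogens. The reaction as drawn is `CC(=O)C[C@:4]1([Cl:3])[N:9]=[N:2]1>>CC(=O)C[C:4][Cl:3].[N:9]#[N:2]`. The step drawn here, read from left to right, is a loss of dinitrogen from a diazirine to a carbene. In the reactant, C4 has four single bonds: to Cl3, to the methylene carbon, to N9 and to N2. N9 and N2 are joined to each other by a double bond, and each nitrogen has C4 as its one other partner. Two bonds break in the step, C4-N9 and C4-N2, and both of them end at C4. The link between the nitrogens remains, and no new link between two atoms appears in the drawing. The ketone, the methyl group and the methylene group stand outside the drawn changes, and Cl3 and the chain remain attached to C4. The ring is absent from both products. In `CC(=O)C[C:4][Cl:3]`, C4 bears two bonds, one to Cl3 and one to the methylene carbon. In `[N:9]#[N:2]`, N9 and N2 are a separate molecule, and N9-N2 is drawn as a triple bond with nothing else attached to either nitrogen. The geometries come from B3LYP-D3(BJ)/def2-SVP; the barriers, electronic energies in the gas phase, count from the reactant at its lowest located minimum. This step's barrier is 35.6 kcal/mol at B3LYP-D3(BJ)/def2-SVP and 35.6 kcal/mol at ωB97M-V/def2-TZVP: it moves by 0.0 kcal/mol. Of its class 56 steps are computed alike: for them that move has a median of +1.3 kcal/mol, and eight of ten lie between -0.2 kcal/mol and +2.7 kcal/mol: this step lies inside that span. What to allow for on a next step of this class computed alike: 1.5 kcal/mol around the barrier at B3LYP-D3(BJ)/def2-SVP with the class's median added, as in eight of ten or more of these steps. For this step the sum is 36.9 kcal/mol and the barrier at ωB97M-V/def2-TZVP 35.6 kcal/mol: 1.3 kcal/mol apart, within the allowance; with nothing added the two barriers lie 0.0 kcal/mol apart; this step is itself among the 56 steps counted.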